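Let us draw the ring of six atoms in which the bonds change, and beside it the whole reaction as drawn: `C1CC12[CH:4]=[CH:8][CH:5]=[CH:7]2.CC/[CH:3]=[N:6]/C>>CC[C@H:3]1[C@@H:4]2C3(CC3)[C@@H:7]([CH:5]=[CH:8]2)[N:6]1C`. Four of the six atoms, C4, C8, C5 and C7, belong to the diene `C1CC12[CH:4]=[CH:8][CH:5]=[CH:7]2`. The other two, C3 and N6, are the carbon and the nitrogen of the double bond in the dienophile `CC/[CH:3]=[N:6]/C`. On the diene, C4 and C7 are both joined to the carbon that carries the three-membered ring, and as drawn these two ends are alike, so it makes no difference which of them we call which. On the dienophile the two ends differ: C3 bears the ethyl group and N6 the methyl group.

Before we mark up the bonds, a note for the board: bond orders are Wiberg bond orders in the IAO basis, at B3LYP-D3(BJ)/def2-SVP. Now the marks. Two bonds form, C4-C3 and C7-N6. C3-N6 drops to a single bond. C4-C8 and C5-C7 each drop to a single bond, and C8-C5 rises to a double bond. The three-membered ring stays as it is. What we get is a bicycle: C4 and C7 are the bridgeheads, and three bridges run between them, namely the ring-bearing carbon, the pair C8 and C5, and the pair C3 and N6.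

Here is the fork. The bonds are the same on both paths, and what separates the paths is their name. The endo path leads to `CC[C@H]1[C@H]2C=C[C@@H](N1C)C21CC1`, the exo path to `CC[C@H]1[C@@H]2C=C[C@H](N1C)C21CC1`. Atom for atom these two products are joined alike, and they differ in the arrangement at their ring carbons.

We have four things to ask. How high is the barrier on each path? Where along its path does each transition state stand? How far have C4-C3 and C7-N6 come there, and how evenly? And what reaction energy does each path come to?

Let us start with the heights. Unless something else is named, an energy here is an electronic energy at ωB97M-V/def2-TZVP on geometries from B3LYP-D3(BJ)/def2-SVP in the gas phase and a barrier is counted from the separated molecules. Both paths begin from the same pair of molecules, and we can set their two saddle points side by side: from the endo path to the exo path the barrier in electronic energy above the separated molecules at ωB97M-V/def2-TZVP//B3LYP-D3(BJ)/def2-SVP in the gas phase goes down by 2.6 kcal/mol, from 30.8 kcal/mol to 28.2 kcal/mol. The verdict goes on the board: the exo path is favoured over the endo path, of the paths computed.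

Now we look at the two structures themselves. Where does each saddle point stand along its path? In the calculation, the transition state is central in both paths. And how far have the two new bonds come at those points? Here the computed structures give us this: the two paths are about the same in the mean share of their change in bond order that the two forming bonds have made, the share of its change in bond order that C4-C3 has made and the share of its change in bond order that C7-N6 has made, all at the transition state. How evenly do the two bonds share the work on each path? For that we have one number per transition state, and the comparison runs like this: the synchronicity at the endo transition state, 0.88, is smaller than that at the exo transition state, 0.94.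

We move on to the far end of each path, the two bicycles we drew. The reaction energy in electronic energy between the separate, relaxed molecules of the two sides at ωB97M-V/def2-TZVP//B3LYP-D3(BJ)/def2-SVP in the gas phase on the exo path, -13.4 kcal/mol, is lower than that on the endo path, -11.4 kcal/mol.

Last on the board, the same two saddle points once again: the barrier in electronic energy above the separated molecules at B3LYP-D3(BJ)/def2-SVP in the gas phase on the exo path, 24.2 kcal/mol, is lower than that on the endo path, 26.6 kcal/mol.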